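`Fc1cccc([C:7]#[N+:4][O-:1])c1.CO[C:6]#[C:8]C>>CO[c:6]1[c:7](-c2cccc(F)c2)[n:4][o:1][c:8]1C`

`Fc1cccc([C:7]#[N+:4][O-:1])c1.C[C:8]#[C:6]CO>>C[c:8]1[o:1][n:4][c:7](-c2cccc(F)c2)[c:6]1CO`

The two reactions shown share their class: either one, taken from left to right as drawn, is a 1,3-dipolar cycloaddition of a nitrile oxide to an alkyne.

One group is all that changes between the two reactions: on C6 the methoxy member carries a methoxy group, and the hydroxymethyl member carries a hydroxymethyl group. On the left-hand side of each reaction stand two molecules. One is the nitrile oxide, with a fluorophenyl ring on C7, C7 triple-bonded to N4, a formal plus charge on N4, and a formal minus charge on O1, which is attached to N4. The other is an alkyne, with C6 triple-bonded to C8 and a methyl group on C8. On the right-hand side of each reaction stands one molecule, with a five-membered ring running O1, N4, C7, C6, C8 and back to O1. The right-hand side has two bonds that the left-hand side lacks: C7-C6 and O1-C8. Gone are the triple bonds between C7 and N4 and between C6 and C8, along with both formal charges; each of those atom pairs remains joined by a ring bond. The changed group sits directly on C6, an atom whose bonds change: on the left at one end of the triple bond, on the right on the ring carbon between C7 and C8. The methoxy member joins it to C6 through oxygen, the hydroxymethyl member through its methylene carbon, which bears the hydroxyl.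

The level B3LYP-D3(BJ)/def2-SVP and the gas phase are common to the four reaction energies; structures are not part of the comparison: reactants and products are those of B3LYP-D3(BJ)/def2-SVP, and so are the harmonic frequencies; lower means further towards the negative; at 1.0 kcal/mol or less apart, two reaction energies are too close to call; right-hand side less left-hand side, taken between the separate, relaxed molecules of the two sides: that is either member's reaction energy; each free energy is that of ideal gases at 1 atm and 298.15 K; both reactions join two molecules into one; the entropy lost with the free motion of two molecules enters only the free energy, with a plus sign.

For the reaction energy in electronic energy the calculation returns -85.2 kcal/mol for the methoxy member and -83.3 kcal/mol for the hydroxymethyl member; the difference comes to 1.9 kcal/mol, and the lower value belongs to the methoxy member.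

The methoxy member has a reaction energy of -65.6 kcal/mol in free energy, the hydroxymethyl member one of -63.3 kcal/mol; the difference comes to 2.3 kcal/mol, and the lower value belongs to the methoxy member.

Run the hydroxymethyl member's reaction forwards and the methoxy member's backwards, on paper: the energy of that exchange is the hydroxymethyl member's reaction energy less the methoxy member's.

The shifts from electronic energy to free energy are +19.6 kcal/mol (the methoxy member) and +20.0 kcal/mol (the hydroxymethyl member); that takes the difference from +1.9 kcal/mol to +2.3 kcal/mol: a change of 0.4 kcal/mol.

In this class, where 245 pairs of 172 reactions are counted, a pair's difference changes by a median of 0.7 kcal/mol, against 17.8 kcal/mol for a reaction energy alone, both as sizes; in eight pairs out of ten the change is 1.3 kcal/mol or less; of 156 pairs with a lower member in electronic energy, that member is still the lower in free energy in 143, the other one in none, and the call is too close in 13; this pair is one of the pairs counted for the class.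

If a further pair from the class is to be judged, the difference in free energy can be put equal to the one in electronic energy, a rule that is off by 1.3 kcal/mol or less eight times out of ten; the ranking is kept in 143 of 156 ranked pairs; a difference changes by 0.7 kcal/mol in the median, a reaction energy on its own shifts by 17.8 kcal/mol: at least twice as much; the 1.3 kcal/mol reflects how the differences scatter, not how accurate the harmonic treatment is.

This pair: a change of 0.4 kcal/mol in the difference, within the 1.3 kcal/mol that covers eight pairs in ten; the ranking is the same both times: the methoxy member lies lower in electronic energy and in free energy.

How often such an estimate holds was counted on some computed cases of the class; for further cases it may hold less often.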